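Question: for the reaction `[CH-:7]=[NH2+:6].COC(C)[CH2:1]C>>COC(C)[CH:1](C)[CH2:7][NH2:6]`, follow the path from the reactant end to the product end and say where the transition state lies, how the bond changes are spread along the path, and how high the barrier is.

Answer. Begin at the reactant end, with every bond still as drawn. One partner is `[CH-:7]=[NH2+:6]`, a small species of two heavy atoms: the carbon C7 carries one hydrogen and a formal negative charge, the nitrogen N6 carries two hydrogens and a formal positive charge, and a double bond is drawn between them. The other partner is `COC(C)[CH2:1]C`, an ether. Its methylene carbon C1 has a methyl group on one side and, on the other side, the carbon that bears the methoxy group. H1 is one of the two hydrogens on C1.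

The product is `COC(C)[CH:1](C)[CH2:7][NH2:6]`. Reading it against the reactants gives the bookkeeping. C1-H1 breaks. C7-H1 forms. C1-C7 forms. The carbon C7 is thus placed between C1 and H1, and it ends as a methylene group that carries the amino nitrogen N6. The atoms C1, H1 and C7 make a ring of three at the transition state, while N6 lies outside that ring. The bond C7-N6 drops to a single bond.

Three things are open. Where on the path does the transition state lie? Do the bond changes come in one stage or in several? How high is the barrier?

Two conventions are needed at this point. For the electronic structure, the charges are IAO charges and the bond orders are of Wiberg's kind, in the IAO basis. For the energies, energies are given in electronic energy at B3LYP-D3(BJ)/def2-SVP in the gas phase, unless something else is named, and a barrier is counted from the complex of the two partners.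

Now the walk along the path. Near its start, look at the distances from C7 to H1 and to C1, and at the bond that still holds H1: at 1% of the stretch of the path in which the bonds change the electronic energy at B3LYP-D3(BJ)/def2-SVP in the gas phase is 2.7 kcal/mol above the complex of the two partners, with C7-H1 at 1.95 Å (bond order 0.07), C1-C7 at 2.93 Å (0.05), C1-H1 at 1.11 Å (0.87).

The next thing to look for is the top of the path. In the calculation, the transition state comes at 53% of the stretch of the path in which the bonds change. As for its character, judged by how far the bond changes have come, the transition state is late. Which of the changing bonds has come how far there? For the new bond to hydrogen, C7-H1 is further along than C1-C7 at the transition state. For the breaking bond, C1-H1 is further along than C1-C7 at the transition state.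

On the question of stages, along the path the bonds change in one stage.

The height of the top follows. The computed path has a barrier in electronic energy above the complex of the two partners at B3LYP-D3(BJ)/def2-SVP in the gas phase that comes to 20.8 kcal/mol. A single-point energy on the same geometries gives a barrier in electronic energy above the complex of the two partners at ωB97M-V/def2-TZVP//B3LYP-D3(BJ)/def2-SVP in the gas phase that comes to 29.8 kcal/mol.

What remains is the product end. There, look at whether H1 has left C1, at what holds it now, and at the distance that still separates C1 from C7: at 98% of the stretch of the path in which the bonds change the electronic energy at B3LYP-D3(BJ)/def2-SVP in the gas phase is 22.8 kcal/mol below the complex of the two partners, with C7-H1 at 1.10 Å (bond order 0.96), C1-C7 at 2.04 Å (0.81), C1-H1 at 2.47 Å (0.00).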